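`CC[N+:6](=[CH2:2])[O-:4].N#C[C:1](C#N)=[CH2:9]`

The ring to keep in mind is the one the reacting atoms form at the transition state: five atoms, running C2, N6, O4, C1, C9 and back to C2, in the reaction `CC[N+:6](=[CH2:2])[O-:4].N#C[C:1](C#N)=[CH2:9]>>CC[N:6]1[CH2:2][CH2:9][C:1](C#N)(C#N)[O:4]1`.

Left of the arrow there are two molecules. The nitrone `[CH2:2]=[N+:6]([O-:4])CC` supplies a chain of three ring atoms: C2 is a methylene end, double-bonded to N6; N6 carries the formal positive charge; and O4, singly bonded to N6, carries the formal negative charge. The alkene `[CH2:9]=[C:1](C#N)C#N` supplies the other two ring atoms, C1 and C9, joined by a double bond. Right of the arrow there is one molecule, `CCN1CCC(C#N)(C#N)O1`, with no formal charges as drawn.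

As drawn, from left to right, this step is a 1,3-dipolar cycloaddition of a nitrone to an alkene.

Bookkeeping for later, straight from the drawings. Two bonds form: C2-C9 and O4-C1. C2-N6 drops to a single bond. C9-C1 drops to a single bond too. N6-O4 is drawn as a single bond on both sides of the arrow, and the formal charges on N6 and O4 are gone on the right. Going round the closed ring of the product, the order of atoms is N6, C2, C9, C1, O4 and back to N6, so the nitrogen and the oxygen stay directly bonded to each other.

Now, what sits on each reacting atom. C2 carries two hydrogens and nothing else. N6 carries the ethyl group, attached through its methylene carbon, and that group stays on N6 in the product. O4 has no substituent at all: on the left its one bond goes to N6. C1 carries both cyano groups, attached through their carbons, and has no hydrogen. C9 carries two hydrogens and nothing else. So the alkene is substituted at one end alone, and that end, C1, is the carbon that receives O4. The bare end of the alkene, C9, meets the bare end of the nitrone, C2, which makes the new C2-C9 bond a link between two methylene carbons. In the product, C1 is bonded to O4, to C9 and to the two cyano carbons, while N6 is bonded to O4, to C2 and to the ethyl group.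

At B3LYP-D3(BJ)/def2-SVP in the gas phase: electronic energies, counted from the complex of the two partners; a bond's progress is the share made of its change in Wiberg bond order between the path's two ends. This step's barrier is 6.2 kcal/mol and its reaction energy -14.9 kcal/mol. The saddle point in numbers: C2-C9 2.04 Å (bond order 0.47) and O4-C1 2.42 Å (bond order 0.18).

32%: so far, on the mean, the two forming bonds have come at the saddle point; over 415 steps of the class, computed alike, the median is 39%, and the middle eight tenths run from 30% to 42%: this step lies inside that span. These steps split at their median reaction energy, -20.9 kcal/mol: the more downhill half has its saddle points at a median of 37%, the other half at 41%: in this class the bonds have come less far at the saddle points of the more downhill steps; this step is of the less downhill half. Its class beside two others computed alike, in the order of their median reaction energies; each gives that median and the median of how far the bonds have come at the saddle points: 158 steps of the kind a 1,3-dipolar cycloaddition of an azimine to an alkyne: -51.5 kcal/mol, 30%; this step's own class, 415 steps: -20.9 kcal/mol, 39%; 508 steps of the kind a [1,5]-sigmatropic hydrogen shift: -3.4 kcal/mol, 49%. Eight of ten or more of the steps of this step's class keep within 9 points of its median; allow for as much on a next step of the class; less far the more downhill that next step is.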